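Which groups sit on the atoms that react? The starting structure is `Fc1cc(F)cc([C:11](=[CH2:3])/[CH:6]=[CH:1]\[CH:9]=[CH:10]/[CH3:8])c1`. At one end of the chain stands C8, a methyl carbon that carries H8 and is bonded to C10. C10 is double-bonded to C9, C9 is joined to C1, and C1 is double-bonded to C6. C6 is bonded to C11, and C11 is double-bonded to a methylene end, C3. The difluorophenyl ring stands on C11, next to both C3 and C6, and carries two fluorine atoms.

Where can H8 go? Both paths break H8-C8. In both, C8-C10 rises to a double bond, C10-C9 drops to a single bond, C9-C1 rises to a double bond and C1-C6 drops to a single bond. On the one-seven hydrogen shift to EZ-alkenes path, H8-C3 forms, C6-C11 rises to a double bond and C11-C3 drops to a single bond. That gives `[CH2:8]=[CH:10]/[CH:9]=[CH:1]\[CH:6]=[C:11](/[CH3:3])c1cc(F)cc(F)c1`. On the one-five hydrogen shift to Z-alkene path, H8-C6 forms, and C11 and C3 keep their double bond. C6 becomes a methylene carbon between C11 and C1, which gives `C=C/C=C\CC(=C)c1cc(F)cc(F)c1`.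

What would one expect from these structures alone? The forecaster pictured the cis double bonds coiling the chain into a helix that would suit the longer shift. It reasoned that the hydrogen moving to C3 would profit from a larger delocalised array of electrons and a less bent transfer geometry. The forecaster thought that the one-five transition state would already feel a loss of conjugation with the difluorophenyl ring. It reasoned that the one-seven product would keep that conjugation in a more substituted alkene and that the ring would stabilise the delocalised transition state. The forecaster expected that the one-seven shift would have the lower barrier. The forecaster guessed a size for the gap between the two barriers as well.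

How high are the two barriers? Barriers are counted from the reactant at its lowest located minimum; unless something else is named they are given in electronic energy, in the gas phase, at ωB97M-V/def2-TZVP//B3LYP-D3(BJ)/def2-SVP. On which path has which barrier, the blind forecast that the one-seven hydrogen shift to EZ-alkenes path would have the lower barrier holds: the barrier in electronic energy above the reactant at its lowest located minimum at ωB97M-V/def2-TZVP//B3LYP-D3(BJ)/def2-SVP in the gas phase on the one-five hydrogen shift to Z-alkene path, 39.9 kcal/mol, is higher than that on the one-seven hydrogen shift to EZ-alkenes path, 26.2 kcal/mol. The blind forecast of 7.0 kcal/mol for the gap by which the one-seven hydrogen shift to EZ-alkenes path would lie below the other, both barriers taken in electronic energy above the reactant at its lowest located minimum at ωB97M-V/def2-TZVP//B3LYP-D3(BJ)/def2-SVP in the gas phase, came out 6.7 kcal/mol too small.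

What do the two transition states look like? The bond orders are of Wiberg's kind, in the IAO basis, at B3LYP-D3(BJ)/def2-SVP. H8 stands between two carbons, with 1.37 Å for H8-C3 and 1.36 Å for H8-C8 at the transition state of the one-seven hydrogen shift to EZ-alkenes path. At the transition state of the one-seven hydrogen shift to EZ-alkenes path, H8-C8 and H8-C3 are about equally far along. The rival shift has its hydrogen between two carbons as well, with 1.46 Å for H8-C6 and 1.43 Å for H8-C8 at the transition state of the one-five hydrogen shift to Z-alkene path. At the transition state of the one-five hydrogen shift to Z-alkene path, H8-C8 and H8-C6 are about equally far along. The transition state is central in both paths, and the two paths are about the same in the mean share of their change in bond order that the two forming and breaking bonds have made and the synchronicity, all at the transition state.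

How do the two products sit against each other in energy? In the calculation, the reaction energy in electronic energy between the separate, relaxed molecules of the two sides at ωB97M-V/def2-TZVP//B3LYP-D3(BJ)/def2-SVP in the gas phase on the one-five hydrogen shift to Z-alkene path, 2.4 kcal/mol, is higher than that on the one-seven hydrogen shift to EZ-alkenes path, -2.4 kcal/mol.

What stands as the verdict between the two paths? The one-seven hydrogen shift to EZ-alkenes path is favoured over the one-five hydrogen shift to Z-alkene path, of the paths computed. In figures, the barrier in electronic energy above the reactant at its lowest located minimum at ωB97M-V/def2-TZVP//B3LYP-D3(BJ)/def2-SVP in the gas phase of the one-five hydrogen shift to Z-alkene path lies 13.7 kcal/mol above that of the one-seven hydrogen shift to EZ-alkenes path. A second pair of barriers stands beside these: the barrier in electronic energy above the reactant at its lowest located minimum at B3LYP-D3(BJ)/def2-SVP in the gas phase on the one-seven hydrogen shift to EZ-alkenes path, 19.7 kcal/mol, is lower than that on the one-five hydrogen shift to Z-alkene path, 37.7 kcal/mol.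

Where do the two transition states differ? H8-C8 at the transition state of the one-five hydrogen shift to Z-alkene path, 1.43 Å, is longer than that bond at the transition state of the one-seven hydrogen shift to EZ-alkenes path, 1.36 Å. Does the H8-C8 distance at the transition state go along with the barrier? In this pair the lower barrier in electronic energy above the reactant at its lowest located minimum at ωB97M-V/def2-TZVP//B3LYP-D3(BJ)/def2-SVP in the gas phase goes with the shorter H8-C8 distance at the transition state.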